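How high is the barrier of this step, and from where do I count it?

Look at the drawing, `Fc1ccc([N:5]=[N+:4]=[N-:8])cc1.C1COC(C[C:3]#[CH:1])O1>>Fc1ccc(-[n:5]2[n:4][n:8][c:3](CC3OCCO3)[cH:1]2)cc1`. In the azide, N5 carries a benzene ring, and that ring has a fluorine atom opposite N5. In the alkyne, C1 carries a hydrogen atom and C3 carries a methylene group. That methylene group leads to a five-membered ring with two oxygen atoms. Two bonds must form, N5-C1 and N8-C3, and they close the ring that runs N5, N4, N8, C3, C1.

As drawn, from left to right, this step is a 1,3-dipolar cycloaddition of an azide to an alkyne.

What would one expect from these structures alone? The forecaster reasoned that the fluorine would perturb the azide weakly. The forecaster thought the chain on C3 would be electronically innocent. The forecaster judged the azide a poor dipole for an unactivated alkyne. It reasoned that the frontier orbital gap would stay large and that the barrier should be high for that reason. The forecaster expected a strongly negative reaction energy. It reasoned that two pi bonds would be traded for two sigma bonds and that a triazole ring would be created.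

Now let us turn to the calculation. Energies are given in electronic energy at ωB97M-V/def2-TZVP//B3LYP-D3(BJ)/def2-SVP in the gas phase and a barrier is counted from the separated molecules, unless something else is named. The saddle point stands at a barrier of 20.4 kcal/mol in electronic energy above the separated molecules at ωB97M-V/def2-TZVP//B3LYP-D3(BJ)/def2-SVP in the gas phase. The blind forecast of 23.5 kcal/mol for the barrier in electronic energy above the separated molecules at ωB97M-V/def2-TZVP//B3LYP-D3(BJ)/def2-SVP in the gas phase was 3.1 kcal/mol too high.

That number is one of several for the same saddle point, all of them correct. Two choices need settling, and we take them one at a time: the kind of energy and the starting point.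

Begin with the kind of energy. Zero-point energy is the vibrational energy that a molecule keeps even in its lowest state. Including it gives a barrier of 20.7 kcal/mol in electronic energy with zero-point energy above the separated molecules at ωB97M-V/def2-TZVP//B3LYP-D3(BJ)/def2-SVP in the gas phase. Enthalpy comes next, with a barrier of 20.7 kcal/mol in enthalpy above the separated molecules at ωB97M-V/def2-TZVP//B3LYP-D3(BJ)/def2-SVP in the gas phase. The free energy brings a barrier of 31.3 kcal/mol in free energy (harmonic, 1 atm) above the separated molecules at ωB97M-V/def2-TZVP//B3LYP-D3(BJ)/def2-SVP in the gas phase. The treatment of the low modes then brings a barrier of 33.8 kcal/mol in free energy (low modes after Grimme, 1 atm) above the separated molecules at ωB97M-V/def2-TZVP//B3LYP-D3(BJ)/def2-SVP in the gas phase. Changing the standard state gives a barrier of 29.4 kcal/mol in free energy (harmonic, 1 M) above the separated molecules at ωB97M-V/def2-TZVP//B3LYP-D3(BJ)/def2-SVP in the gas phase. The same change in the low-mode treatment gives a barrier of 31.9 kcal/mol in free energy (low modes after Grimme, 1 M) above the separated molecules at ωB97M-V/def2-TZVP//B3LYP-D3(BJ)/def2-SVP in the gas phase.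

Now take the starting point. The other place to start is the complex of the two partners. Counted from there, the saddle point stands at a barrier of 25.3 kcal/mol in electronic energy above the complex of the two partners at ωB97M-V/def2-TZVP//B3LYP-D3(BJ)/def2-SVP in the gas phase. From the same complex, the low-mode treatment gives a barrier of 25.4 kcal/mol in free energy (low modes after Grimme, 1 atm) above the complex of the two partners at ωB97M-V/def2-TZVP//B3LYP-D3(BJ)/def2-SVP in the gas phase.

Where does the step lead? The path ends in a -68.6 kcal/mol reaction energy in electronic energy between the minima at the two ends of the path at ωB97M-V/def2-TZVP//B3LYP-D3(BJ)/def2-SVP in the gas phase. Its two ends also carry a -66.3 kcal/mol reaction energy in electronic energy between the minima at the two ends of the path at B3LYP-D3(BJ)/def2-SVP in the gas phase. The two sides show a -73.4 kcal/mol reaction energy in electronic energy between the separate, relaxed molecules of the two sides at ωB97M-V/def2-TZVP//B3LYP-D3(BJ)/def2-SVP in the gas phase. The blind forecast of -58.0 kcal/mol for the reaction energy in electronic energy between the separate, relaxed molecules of the two sides at ωB97M-V/def2-TZVP//B3LYP-D3(BJ)/def2-SVP in the gas phase was 15.4 kcal/mol too high.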